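`CC(=O)[CH:7]=[N+:9]=[N-:4].CCC[C:1]#[N:3]`

The ring of atoms in which the bonds change has five members at the saddle point, namely C7, N9, N4, N3 and C1, in the reaction `CC(=O)[CH:7]=[N+:9]=[N-:4].CCC[C:1]#[N:3]>>CCC[C:1]1=[N:3][N:4]=[N:9][C@H:7]1C(C)=O`. The step drawn here, read from left to right, is a 1,3-dipolar cycloaddition of a diazo compound to a nitrile. The diazo compound is `CC(=O)[CH:7]=[N+:9]=[N-:4]`, with a chain of three atoms, C7, N9 and N4, that has a double bond from C7 to N9 and a double bond from N9 to N4. Formal charges sit on the two nitrogens: plus on the central N9, minus on the terminal N4. C7 is the carbon end of this chain; beyond N9 it bears one hydrogen and an acetyl group, whose carbonyl carbon is bonded directly to C7 and carries a methyl group. The nitrile is `CCC[C:1]#[N:3]`: C1 is joined to N3 by a triple bond, and its one further substituent is an unbranched propyl chain, attached through its methylene end. N3 is terminal and carries nothing else. Two bonds form: C7-C1 joins the diazo carbon to the nitrile carbon, and N4-N3 joins the terminal nitrogen of the diazo chain to the nitrile nitrogen. In the same step C7-N9 drops to a single bond, and C1-N3 drops from a triple to a double bond. The product `CCC[C:1]1=[N:3][N:4]=[N:9][C@H:7]1C(C)=O` is a neutral five-membered ring of three nitrogens and two carbons, with the formal charges gone. In it C1 bears the propyl chain, while C7 bears the hydrogen and the acetyl group and is drawn as a stereocentre. The acetyl group and the propyl chain hold none of the changing bonds. Counted from the separated molecules; in this class two molecules meet at the saddle point; all at B3LYP-D3(BJ)/def2-SVP in the gas phase, the geometries and harmonic frequencies too. Zero-point energy is what a molecule's vibrations keep at absolute zero; a barrier takes in its change from starting point to saddle point. In electronic energy 21.5 kcal/mol, with zero-point energy 22.9 kcal/mol: this reaction's correction comes to +1.4 kcal/mol. Over 47 counted reactions of the class: a median of +1.4 kcal/mol, +0.9 kcal/mol to +1.8 kcal/mol for four in five. For a further reaction of the class: its electronic barrier plus 1.4 kcal/mol, margin 0.5 kcal/mol: enough in at least four of five counted reactions. Here: 21.5 kcal/mol plus 1.4 kcal/mol makes 22.9 kcal/mol, against 22.9 kcal/mol computed: 0.0 kcal/mol apart, inside the margin.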